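Exam question: which bonds are made and broken in `C1C[C:7](=[O+:5][O-:9])C1>>C1C[C:7]2(C1)[O:9][O:5]2`, and how does this step stand in its class?

The step drawn here, read from left to right, is a closure of a carbonyl oxide to a dioxirane.

One bond has to be made, C7-O9, and none is drawn as broken; C7-O5 drops to a single bond. The reactant `[O-:9][O+:5]=[C:7]1CCC1` is a cyclobutane ring in which C7, one of the four ring carbons, carries a double bond to O5 as its one bond outside the ring. O5 bears a formal positive charge and is joined to the terminal O9, which bears a formal negative charge. The product `C1C[C:7]2(C1)[O:9][O:5]2` is a neutral spiro compound. C7 is its spiro atom, shared by the four-membered carbocycle and a new three-membered ring made up of C7, O9 and O5. Neither oxygen bears a formal charge in the product: O9 is bonded to O5 and C7, and O5 to O9 and C7. C7 has three neighbours in the reactant and four in the product: two methylene carbons and two oxygens.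

Electronic energies in the gas phase are used throughout; the two levels differ in how the energy is computed, not in the structures: the geometries are those of B3LYP-D3(BJ)/def2-SVP; a reaction energy is the difference between the reactant and the product, each at its lowest located minimum. From B3LYP-D3(BJ)/def2-SVP to ωB97M-V/def2-TZVP this step's reaction energy goes from -21.7 kcal/mol to -25.4 kcal/mol: the reaction energy shifts by -3.7 kcal/mol. Among the 32 steps counted for this class, the shift has its median at -4.6 kcal/mol; -5.9 kcal/mol to -3.8 kcal/mol holds eight of ten; this step is among those counted and lies over that span. As to a further step of the class, the estimate of the reaction energy at ωB97M-V/def2-TZVP is the value at B3LYP-D3(BJ)/def2-SVP less 4.6 kcal/mol, allowing 1.3 kcal/mol, as far as that span reaches from the median; the margin is on the shift between the two levels alone, not on how accurate either level is. For this step the rule yields -21.7 kcal/mol less 4.6 kcal/mol, that is -26.3 kcal/mol, against -25.4 kcal/mol at ωB97M-V/def2-TZVP, a gap of 0.9 kcal/mol, inside the margin; if the 4.6 kcal/mol is left out, the gap comes to 3.7 kcal/mol; since the margin is the span's longer side, a step beyond the end nearer the median can still lie inside it.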